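Which bonds have to be made and broken in `CCC[C:5](=O)[O:4]/[CH:7]=[CH:2]\[CH:8]=[N:6]\C>>CCC[C:5](=O)[N:6](C)/[CH:8]=[CH:2]\[CH:7]=[O:4]`? N6-C5 forms and O4-C5 breaks.

As drawn, from left to right, this step is a 1,5-shift of an acyl group from oxygen to nitrogen.

What is the reactant? It is an enol ester and an imine in one open-chain molecule. C5 is a carbonyl carbon that bears a propyl chain, its carbonyl oxygen and O4. O4 links C5 to C7. C7 is joined by a double bond to C2, C2 by a single bond to C8, and C8 by a double bond to N6. C7, C2 and C8 each carry one hydrogen, and N6 carries a methyl group besides C8.

What happens along the chain between O4 and N6? C7-O4 rises to a double bond and C2-C7 drops to a single bond. C8-C2 rises to a double bond and N6-C8 drops to a single bond.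

What is new in the product? N6 now bears C5, C8 and the methyl group as the nitrogen of an amide. O4 is now the oxygen of an aldehyde at C7.

Electronic energies in the gas phase, barriers from the reactant at its lowest located minimum; both levels on geometries from B3LYP-D3(BJ)/def2-SVP. This step's barrier reads 16.4 kcal/mol at M06-2X/def2-TZVP and 15.3 kcal/mol at ωB97M-V/def2-TZVP, a move by -1.1 kcal/mol. For that change the class's median is -0.9 kcal/mol over 146 steps computed alike; eight of ten lie between -1.8 kcal/mol and -0.5 kcal/mol; this step lies inside that span. For a next step of this class computed alike, add the class's median to its barrier at M06-2X/def2-TZVP and allow 0.9 kcal/mol either way for the barrier at ωB97M-V/def2-TZVP: of the steps counted, eight of ten or more bear that out. Left as it stands, this step's 16.4 kcal/mol at M06-2X/def2-TZVP lies 1.1 kcal/mol from its barrier at ωB97M-V/def2-TZVP; adding the median gives 15.5 kcal/mol and leaves 0.2 kcal/mol: within the allowance. This step is itself among the 146 steps counted.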